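First look, with only the structures on the desk: `FC(F)(F)c1cccc([C:2]([CH2:7][O:4][CH:5]=[CH2:8])=[CH2:3])c1>>FC(F)(F)c1cccc([C:2](=[CH2:7])[CH2:3][CH2:8][CH:5]=[O:4])c1`. As drawn, from left to right, this step is a Claisen-type [3,3]-sigmatropic rearrangement of an allyl vinyl or allyl aryl ether, sulfide or amine. To the forecaster the first concern was the boat shape of the six-atom array, expected to cost energy against a chair. It reasoned that eclipsing would be part of that cost. It also reasoned that the two partial pi systems would line up poorly in a boat.

The drawing itself is easy to read. The chain runs from C3 through C2 and C7 to O4, then on to C5 and C8. C2 carries the aryl ring, and the trifluoromethyl group sits meta on that ring. O4-C7 breaks and C8-C3 forms. C5-O4 rises to a double bond, which gives the aldehyde, and C7-C2 rises to a double bond. C8-C5 drops to a single bond, and C2-C3 drops to a single bond.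

The forecaster reasoned that the aryl ring on C2 could conjugate with the new double bond at C7. That should help the barrier somewhat, the forecaster argued, compared with a plain allyl chain. It judged the trifluoromethyl group too remote from the reacting atoms to change the picture much. The forecaster reasoned that its barrier should come from setting the boat penalty on top of an aryl-assisted chair value.

For the bond lengths, the forecaster assumed that nothing on the oxygen or on the vinyl part would polarise the bonds strongly. The step should therefore be rather synchronous. The breaking carbon-oxygen bond was expected to be clearly stretched, and the forming carbon-carbon bond was expected to be still long. The forecaster reasoned that a carbonyl replacing a vinyl ether would make the step exothermic. It concluded that the balanced bonding changes would put the transition state in the middle of the path.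

Now to the calculation, beginning with the height of the climb. Energies are given in electronic energy at ωB97M-V/def2-TZVP//B3LYP-D3(BJ)/def2-SVP in the gas phase, unless something else is named, and a barrier is counted from the reactant at its lowest located minimum. The barrier in electronic energy above the reactant at its lowest located minimum in the gas phase, always with the saddle point and the minima on both sides as optimised at B3LYP-D3(BJ)/def2-SVP, comes to 29.4 kcal/mol at B3LYP-D3(BJ)/def2-SVP, 30.0 kcal/mol at B3LYP/6-31G(d), 35.2 kcal/mol at M06-2X/6-311+G(d,p), 32.2 kcal/mol at PBE0-D3(BJ)/def2-SVP and 34.8 kcal/mol at ωB97M-V/def2-TZVP. The blind forecast of 33.0 kcal/mol for the barrier in electronic energy above the reactant at its lowest located minimum at ωB97M-V/def2-TZVP//B3LYP-D3(BJ)/def2-SVP in the gas phase lies 1.8 kcal/mol under the calculated value and counts as a hit. The whole step carries a reaction energy of -17.7 kcal/mol in electronic energy between the separate, relaxed molecules of the two sides at ωB97M-V/def2-TZVP//B3LYP-D3(BJ)/def2-SVP in the gas phase.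

Next comes the geometry of the saddle point, beginning with the bond that breaks. The optimised structures have O4-C7 at 1.42 Å at the reactant end of the path and O4-C7 at 1.94 Å at the transition state. The forecast of 1.95 Å for O4-C7 is 0.01 Å longer than the calculated value and counts as a hit. On the new bond, the structures have C8-C3 at 1.54 Å at the product end of the path and C8-C3 at 2.37 Å at the transition state. The forecast of 2.25 Å for C8-C3 is 0.12 Å shorter than the calculated value and counts as a hit.

How far along the path does that saddle point stand? The bond orders are of Wiberg's kind, in the IAO basis and the charges are IAO charges, at B3LYP-D3(BJ)/def2-SVP. The two bonds named in the drawing carry a bond order of 0.42 for O4-C7 at the transition state and a bond order of 0.32 for C8-C3. Around the ring, the calculation shows a bond order of 1.40 for C5-O4 and a bond order of 1.35 for C7-C2. The remaining pair of ring bonds shows a bond order of 1.51 for C8-C5 and a bond order of 1.48 for C2-C3. At the oxygen end of the breaking bond, the charge reads -0.33 e on O4 at the reactant end of the path and -0.42 e on O4 at the transition state. At its carbon end, the charge reads -0.04 e on C7 at the reactant end of the path and -0.12 e on C7 at the transition state. Along the path the bonds change in one stage. O4-C7 stands at 56% of its change in bond order at the transition state. C8-C3 stands at 32% of its change in bond order. At the transition state, C8-C3 is less advanced than O4-C7, and the calculation puts a synchronicity of 0.73 at the transition state. By these measures, the step is less synchronous than the forecaster expected. On average the two forming and breaking bonds stand at 44% of their change in bond order at the transition state. The blind forecast that the transition state would be central holds: the transition state is central.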